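Faced with `[N-:2]=[N+:1]=[O:9].CCC/[CH:7]=[CH:5]\C>>CCC[C@@H:7]1[O:9][N:1]=[N:2][C@@H:5]1C`, one would think first of how unwilling the molecule on the left should be to react. The step drawn here, read from left to right, is a 1,3-dipolar cycloaddition of nitrous oxide to an alkene. Partner A is `[N-:2]=[N+:1]=[O:9]`, which bears N1, N2 and O9, and partner B is `C/[CH:5]=[CH:7]\CCC`, which bears C5 and C7. O9-C7 and N2-C5 are the two bonds that form, and they close a five-membered ring of O9, N1, N2, C5 and C7. C5 carries a methyl group and C7 a propyl chain.

How steep should the climb be? The forecaster reasoned that partner A would be a very unreactive molecule, with frontier orbitals at unfavourable energies. It would also have to give up a good deal of stabilisation to bend into the shape the ring needs. Partner B should help a little through its raised pi orbital, and its two alkyl groups should stand in the way of the incoming partner A. The forecaster inferred that the barrier would be set by these costs.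

Which end of partner A should bind the tighter? The forecaster reasoned that the nitrogen end would be the more nucleophilic and polarisable one (probably mistaking the nucleophilic end, which in nitrous oxide is usually taken to be the oxygen), and that N2-C5 should be shorter than O9-C7 at the transition state. The forecaster thought that C5 and C7 would differ too little to matter.

Where on the path should the transition state stand? The forecaster pictured a ring only partly closed and a step exothermic but not strongly so. It concluded that the transition state would be central.

Now the climb itself. The setting, unless another is named: electronic energy, ωB97M-V/def2-TZVP//B3LYP-D3(BJ)/def2-SVP, the gas phase, with a barrier measured from the separated molecules. Level after level on the same structures (the saddle point and the minima on both sides, from B3LYP-D3(BJ)/def2-SVP), the barrier in electronic energy above the separated molecules in the gas phase reads 22.3 kcal/mol at B3LYP-D3(BJ)/def2-SVP, 26.8 kcal/mol at M06-2X/6-311+G(d,p), 25.3 kcal/mol at M06-2X/6-31G(d), 27.3 kcal/mol at ωB97X-D/6-311+G(d,p) and 27.7 kcal/mol at ωB97M-V/def2-TZVP. The blind forecast of 29.0 kcal/mol for the barrier in electronic energy above the separated molecules at ωB97M-V/def2-TZVP//B3LYP-D3(BJ)/def2-SVP in the gas phase came out 1.3 kcal/mol too high, which counts as a hit.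

What does each partner pay at the top? The electronic distortion energy of partner A at B3LYP-D3(BJ)/def2-SVP in the gas phase, 34.3 kcal/mol, is larger than that of partner B, 9.7 kcal/mol. Between the two acts an electronic interaction energy of -21.7 kcal/mol between the two distorted partners at the transition state at B3LYP-D3(BJ)/def2-SVP in the gas phase. From one end of the step to the other, the calculation has a reaction energy of -14.4 kcal/mol in electronic energy between the separate, relaxed molecules of the two sides at ωB97M-V/def2-TZVP//B3LYP-D3(BJ)/def2-SVP in the gas phase.

Does the path pause on the way? The path runs in one stage.

And the two new bonds at the saddle point? The optimised structure has N2-C5 measuring 2.02 Å at the transition state. The forecast of 2.18 Å for N2-C5 came out 0.16 Å too long. The other new bond appears as O9-C7 measuring 2.13 Å. The forecast of 2.35 Å for O9-C7 came out 0.22 Å too long. The ring of the product closes with N2-C5 measuring 1.48 Å at the product end of the path and O9-C7 measuring 1.45 Å.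

Last comes the bonding at the saddle point. Charges are IAO charges and bond orders are Wiberg bond orders in the IAO basis, at B3LYP-D3(BJ)/def2-SVP. Electrons have moved between the molecules: partner A has taken up 0.19 e of charge at the transition state, and partner B has given up 0.19 e of charge at the transition state. Within the old framework the calculation has O9-N1 with a bond order of 1.38 at the transition state, C7-C5 with a bond order of 1.46 and N2-N1 with a bond order of 2.09. The new bonds carry O9-C7 with a bond order of 0.31 and N2-C5 with a bond order of 0.43.

How far have they come? O9-C7 stands at 33% of its change in bond order, and N2-C5 stands at 44% of its change in bond order. On average the two forming bonds stand at 39% of their change in bond order. The blind forecast that the transition state would be central does not hold: this is an early transition state.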